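`CC(C)C[c:3]1[n:6][n:5][n:2](-c2ccccc2)[n:1]1`

An isobutyl group sits on C3 and a phenyl group sits on N2, and N1 stands between these two substituted atoms. N5 and N6 carry no substituent and are bonded to each other. The ring is five-membered and holds one carbon and four nitrogens. The reaction as drawn is `CC(C)C[c:3]1[n:6][n:5][n:2](-c2ccccc2)[n:1]1>>CC(C)C[C:3]#[N+:1][N-:2]c1ccccc1.[N:6]#[N:5]`. The step drawn here, read from left to right, is a loss of dinitrogen from a 2,5-disubstituted tetrazole to a nitrile imine. Two ring bonds break, C3-N6 and N2-N5, and N5 and N6 depart as dinitrogen. As drawn, C3 and N1 end up joined by a triple bond, and N2 bears the phenyl group and a formal negative charge.

From the structures one would expect a single transition state in which both breaking ring bonds would lengthen at once. The forecaster judged N2-N5 to be the weaker bond because it would be a nitrogen-nitrogen single bond beside the phenyl-substituted nitrogen. It reasoned that delocalization of the developing lone pair onto the phenyl ring should also ease this cleavage. C3-N6 was thought to be the tougher bond, and it should lag with the carbon end released later. The forecaster assumed that the ring would be more stable than the nitrile imine even with dinitrogen as the leaving fragment. It concluded that the transition state should lie late along the path. The forecaster inferred the height of the barrier from the strong heating that such ring fragmentations should need.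

The level is B3LYP-D3(BJ)/def2-SVP in the gas phase and the energies are given in electronic energy, unless something else is named; a barrier is counted from the minimum at the reactant end of the path. By bond order is meant the Wiberg bond order in the IAO basis. Attention goes to C3-N6 and N2-N5 on the climb, where 51% into the stretch of the path in which the bonds change, the electronic energy at B3LYP-D3(BJ)/def2-SVP in the gas phase stands at 36.7 kcal/mol above the minimum at the reactant end of the path; C3-N6 is 1.61 Å long (bond order 0.78), N2-N5 is 2.14 Å long (0.40).

Where does the transition state lie? The transition state lies at 60% of the stretch of the path in which the bonds change. The blind forecast that the transition state would be late holds: judged by how far the bond changes have come, the transition state is late. The climb comes out as a barrier of 38.5 kcal/mol in electronic energy above the minimum at the reactant end of the path at B3LYP-D3(BJ)/def2-SVP in the gas phase. Beside it stands a barrier of 46.3 kcal/mol in electronic energy above the minimum at the reactant end of the path at ωB97M-V/def2-TZVP//B3LYP-D3(BJ)/def2-SVP in the gas phase. For the height itself, the blind forecast of 40.0 kcal/mol for the barrier in electronic energy above the minimum at the reactant end of the path at B3LYP-D3(BJ)/def2-SVP in the gas phase came out 1.5 kcal/mol too high, which counts as a hit.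

Do C3-N6 and N2-N5 change together or one after the other? N2-N5 reaches half of its change at 31% of the stretch of the path in which the bonds change, and C3-N6 reaches half of its change at 55% of that stretch. The blind forecast that N2-N5 would change before C3-N6 along the path holds: along the path C3-N6 lags behind N2-N5. As to the overall shape, the forecast that the path would run in one stage holds: the path runs in one stage.

Then, for C3-N6 and N2-N5, 99% into the stretch of the path in which the bonds change, the electronic energy at B3LYP-D3(BJ)/def2-SVP in the gas phase stands at 26.1 kcal/mol above the minimum at the reactant end of the path; C3-N6 is 2.43 Å long (bond order 0.07), N2-N5 is 2.50 Å long (0.07). The point at 99% of that stretch is not the path's end: its energy stands 8.2 kcal/mol above the minimum at the product end of the path. The calculation gives a reaction energy of 17.9 kcal/mol in electronic energy between the minima at the two ends of the path at B3LYP-D3(BJ)/def2-SVP in the gas phase.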